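Problem. For the rearrangement `C=[C:8]=[C:5](O)[N:1](O)[CH2:4]O>>C=[C:8](/[C:5](O)=[N:1]\O)[CH2:4]O`, how high is the barrier, and how long are the breaking bond C4-N1 and the forming bond C4-C8 at the transition state? For the convention of the answer, the level is B3LYP-D3/TZVP in the gas phase and the energies are given in electronic energy, unless something else is named; a barrier is counted from the reactant as the data set optimised it on its own. The energies are the RGD1 data set's own, at B3LYP-D3/TZVP; the set assigned the saddle point to this reaction with a trained classifier and reports no path followed from it at a DFT level; bond orders and charges are ours, at B3LYP-D3(BJ)/def2-SVP on the data set's geometries. The data set lists this step in the opposite direction: the side told here as the reactant is the one that it lists as the product, and the barrier told here is counted from the data set's own energies of the saddle point and of that side.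

Solution. Read the reactant as drawn. N1 carries three substituents besides its lone pair: a hydroxyl group, the hydroxymethyl carbon C4, and the carbon C5. C5 bears a hydroxyl group of its own and is doubly bonded to C8, the middle carbon of an allene whose other end is a terminal methylene group. In the product the hydroxymethyl group sits on C8, the terminal methylene group remains doubly bonded to C8, and C5 is doubly bonded to N1, which keeps its hydroxyl group.

Setting the two pictures side by side gives the list of changes. C4-N1 breaks. C4-C8 forms. C5-C8 drops to a single bond. C5-N1 rises to a double bond. No hydrogen changes its place. The hydroxymethyl carbon is exchanged between the two outer atoms of the three-atom unit made of N1, C5 and C8, so the reacting atoms N1, C5, C8 and C4 close a ring of four atoms at the transition state.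

What does this ring look like at the saddle point, and how tightly is C4 held by either neighbour? The calculation gives 2.19 Å for C4-N1 and 2.50 Å for C4-C8 at the transition state.

How much bonding remains at these distances? For what follows, the bond orders are of Wiberg's kind, in the IAO basis and the charges are IAO charges, at B3LYP-D3(BJ)/def2-SVP on the data set's geometries. The calculation gives a C4-N1 bond order of 0.35 at the transition state and a C4-C8 bond order of 0.31. What has become of the backbone between N1 and C8 in the same picture? There the calculation gives a C5-C8 bond order of 1.37 and a C5-N1 bond order of 1.38.

Which of the two bonds to C4 has changed further? On each bond's share: C4-N1 has made 64% of its change in bond order, and C4-C8 has made 31% of its change in bond order. C4-N1 is further along than C4-C8 at the transition state. Where does that place the transition state between the two sides? On the average, the two forming and breaking bonds have made 48% of their change in bond order on average at the transition state, and the saddle point is central.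

Does the migrating carbon carry charge while it is held by two partial bonds? The calculation gives a charge of 0.03 e on C4 at the transition state, with a charge of -0.21 e on N1 and a charge of -0.18 e on C8.

How high is the climb to such a four-membered arrangement? The calculation gives a barrier of 57.4 kcal/mol in electronic energy at B3LYP-D3/TZVP in the gas phase (above the reactant as the data set optimised it on its own).

How do the two sides compare in energy? The calculation gives a reaction energy in electronic energy at B3LYP-D3/TZVP in the gas phase (between the molecules of the two sides, each as the data set optimised it on its own) that comes to -31.3 kcal/mol. For the back reaction the calculation gives a reverse barrier in electronic energy at B3LYP-D3/TZVP in the gas phase (above the product as the data set optimised it on its own) that comes to 88.7 kcal/mol.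

The answer: a barrier of 57.4 kcal/mol in electronic energy at B3LYP-D3/TZVP in the gas phase (above the reactant as the data set optimised it on its own); C4-N1 at 2.19 Å and C4-C8 at 2.50 Å at the transition state.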